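`[Br:3][C:7][Br:5].CC[SiH3:2]`

On the board, C7 carries two bromines, Br3 and Br5, and Si2 carries an ethyl group and three hydrogens, H2 among them: `[Br:3][C:7][Br:5].CC[SiH3:2]>>CC[SiH2:2][CH:7]([Br:3])[Br:5]`. The step drawn here, read from left to right, is an insertion of a singlet carbene into the Si-H bond of a hydrosilane. Partner A is `[Br:3][C:7][Br:5]`, which bears Br3, Br5 and C7, and partner B is `CC[SiH3:2]`, which bears Si2 and H2.

Which bonds have to change? C7-Si2 forms, C7-H2 forms and Si2-H2 breaks, and H2 moves from silicon onto carbon. We ask ourselves how long these three bonds are at the transition state, how far each has come, and which partner gives electrons. And then, how high is the barrier, and where does the step end?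

We begin with the shape of the path: the path runs in one stage. The saddle point shows C7-Si2 at 2.40 Å and C7-H2 at 1.86 Å and Si2-H2 at 1.54 Å at the transition state. Beside these we write an Si2-H2 distance of 1.50 Å at the reactant end of the path, a C7-Si2 distance of 1.91 Å at the product end of the path and a C7-H2 distance of 1.10 Å.

Distances leave the progress of each bond open. For that we take bond orders, and charges are IAO charges and bond orders are Wiberg bond orders in the IAO basis, at B3LYP-D3(BJ)/def2-SVP. How far has each bond come at this point? C7-Si2 has covered 30% of the way to its product bond order at the transition state, C7-H2 has covered 25% of the way to its product bond order, and Si2-H2 has covered 26% of the way to its product bond order. At the transition state, Si2-H2 and C7-H2 are about equally far along. On average the three forming and breaking bonds stand at 27% of their change in bond order at the transition state, and this is an early transition state.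

Which partner gives electrons on the way to this point? Partner B has given up 0.14 e of charge at the transition state, and partner A has taken up 0.14 e of charge at the transition state.

Before we put any energy on the board, we fix the convention: unless something else is named, an energy here is an electronic energy at ωB97M-V/def2-TZVP on geometries from B3LYP-D3(BJ)/def2-SVP in the gas phase and a barrier is counted from the separated molecules. Which pair of frontier orbitals lies closer? The gap from the HOMO of partner B to the LUMO of partner A at B3LYP-D3(BJ)/def2-SVP, 4.6 eV, is smaller than the gap from the HOMO of partner A to the LUMO of partner B at B3LYP-D3(BJ)/def2-SVP, 7.9 eV. What does it cost to bend each partner into shape? The electronic distortion energy of partner A at B3LYP-D3(BJ)/def2-SVP in the gas phase, 0.2 kcal/mol, is smaller than that of partner B, 2.8 kcal/mol. With both partners bent, what do they gain from each other? The calculation finds an electronic interaction energy of -3.9 kcal/mol between the two distorted partners at the transition state at B3LYP-D3(BJ)/def2-SVP in the gas phase.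

So, how high is the barrier? The climb comes out as a 0.8 kcal/mol barrier in electronic energy above the separated molecules at ωB97M-V/def2-TZVP//B3LYP-D3(BJ)/def2-SVP in the gas phase. Next to it stands a 3.7 kcal/mol barrier in electronic energy above the complex of the two partners at ωB97M-V/def2-TZVP//B3LYP-D3(BJ)/def2-SVP in the gas phase. And the step ends with a -85.7 kcal/mol reaction energy in electronic energy between the separate, relaxed molecules of the two sides at ωB97M-V/def2-TZVP//B3LYP-D3(BJ)/def2-SVP in the gas phase.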